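Question: for the cycloaddition `Cl[C:7]([CH:3]=[CH2:8])=[CH2:1].O=C[C:4](Cl)=[CH2:5]>>O=C[C@@:4]1(Cl)[CH2:8][CH:3]=[C:7](Cl)[CH2:1][CH2:5]1`, how does the barrier differ from one level of theory to another when the structures are kept as optimised at one of them?

Start with the groups on the reacting atoms. In the diene `Cl[C:7]([CH:3]=[CH2:8])=[CH2:1]`, C7 carries a chlorine atom and is double-bonded to the methylene end C1. C7 is also joined by a single bond to C3, which bears one hydrogen atom and is double-bonded to the methylene end C8. In the other reactant `O=C[C:4](Cl)=[CH2:5]`, C4 carries both a chlorine atom and the aldehyde group, and it is double-bonded to the methylene end C5. In the product `O=C[C@@:4]1(Cl)[CH2:8][CH:3]=[C:7](Cl)[CH2:1][CH2:5]1`, C4 keeps both of these groups and C7 keeps its chlorine atom.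

Reading reactants against product gives the bond changes. C8-C4 forms and C1-C5 forms, so the substituted carbon C4 is joined to the diene end that lies next to C3, and the methylene C5 to the end that lies next to the chlorine-bearing C7. C8-C3, C7-C1 and C4-C5 each drop to a single bond, while C3-C7 rises to a double bond. The product therefore holds a six-membered carbon ring with one double bond in it.

At the saddle point the reacting atoms form a ring of six atoms, in the endo arrangement, with the diene s-cis. The saddle point and the minima on both sides were optimised at B3LYP-D3(BJ)/def2-SVP in the gas phase; every other level named below is a single point on those structures.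

Two things are open. What does a change of level do to the barrier of this step? And how high does the barrier stand at each level?

One convention comes before any energy: what follows is electronic energy at B3LYP-D3(BJ)/def2-SVP in the gas phase wherever nothing else is named, with each barrier counted from the separated molecules.

The shifts come next, taken level by level. Going from B3LYP-D3(BJ)/def2-SVP to M06-2X/def2-TZVP//B3LYP-D3(BJ)/def2-SVP, in electronic energy in the gas phase, raises the barrier, counted from the separated molecules, by 6.8 kcal/mol. Going from B3LYP-D3(BJ)/def2-SVP to ωB97X-D/6-311+G(d,p)//B3LYP-D3(BJ)/def2-SVP, in electronic energy in the gas phase, raises the barrier, counted from the separated molecules, by 6.0 kcal/mol. Going from B3LYP-D3(BJ)/def2-SVP to ωB97X-D/def2-TZVP//B3LYP-D3(BJ)/def2-SVP, in electronic energy in the gas phase, raises the barrier, counted from the separated molecules, by 7.7 kcal/mol.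

Now the barriers themselves, in the same order of levels. The starting value is a barrier in electronic energy above the separated molecules at B3LYP-D3(BJ)/def2-SVP in the gas phase that comes to 7.4 kcal/mol. The second level yields a barrier in electronic energy above the separated molecules at M06-2X/def2-TZVP//B3LYP-D3(BJ)/def2-SVP in the gas phase that comes to 14.2 kcal/mol. For the third, the calculation finds a barrier in electronic energy above the separated molecules at ωB97X-D/6-311+G(d,p)//B3LYP-D3(BJ)/def2-SVP in the gas phase that comes to 13.4 kcal/mol. The fourth level has a barrier in electronic energy above the separated molecules at ωB97X-D/def2-TZVP//B3LYP-D3(BJ)/def2-SVP in the gas phase that comes to 15.1 kcal/mol.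

The reaction energies close the answer, again level by level. Ring formation comes with a -48.9 kcal/mol reaction energy in electronic energy between the separate, relaxed molecules of the two sides at B3LYP-D3(BJ)/def2-SVP in the gas phase. The next single point returns a -47.7 kcal/mol reaction energy in electronic energy between the separate, relaxed molecules of the two sides at M06-2X/def2-TZVP//B3LYP-D3(BJ)/def2-SVP in the gas phase. Then comes a -51.0 kcal/mol reaction energy in electronic energy between the separate, relaxed molecules of the two sides at ωB97X-D/6-311+G(d,p)//B3LYP-D3(BJ)/def2-SVP in the gas phase. The remaining entry is a -48.4 kcal/mol reaction energy in electronic energy between the separate, relaxed molecules of the two sides at ωB97X-D/def2-TZVP//B3LYP-D3(BJ)/def2-SVP in the gas phase.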